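As drawn, `O=[C:1]1C(O)(O)O[CH2:2]1` is a four-membered ring made of one oxygen and three carbons. C1 is the carbonyl carbon. Its ring neighbours are the methylene carbon C2 and a carbon that bears two hydroxyl groups, and C2 in turn is joined to the ring oxygen. The partner is `[CH2:7]=[CH2:9]`, whose two methylene carbons C7 and C9 carry nothing but hydrogen. In the product `O=[C:1]1C(O)(O)O[CH2:2][CH2:7][CH2:9]1` these two carbons stand between C2 and C1. On the way the bonds C2-C7 and C9-C1 form, the bond C2-C1 breaks, and the bond C9-C7 drops to a single bond. The drawn ring goes from four members to six. At the transition state the reacting atoms C1, C2, C7 and C9 make up a ring of four atoms.

What would one expect from the structures alone? The forecaster reasoned that adding a single bond across a double bond in one passage has an unfavourable orbital topology, so that the barrier should be high. The opening of the small ring was expected to offset this only in part. The forecaster judged C1 to be the best electrophilic site on account of its carbonyl group, so that the alkene should reach C1 ahead of everything else. It reasoned that the growing C9-C1 contact would weaken C2-C1, so that the formation of the one should run ahead of the cleavage of the other. The forecaster thought that the ring oxygen would give C2 little support as a free terminus, and it expected C2-C7 to close last. The forecaster pictured a flat stretch with separated charges ahead of that closure, which would give the path two stages under one barrier. The saddle point itself was expected to lie about midway.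

Two conventions come ahead of the path itself. For the energies, the level is B3LYP-D3(BJ)/def2-SVP in the gas phase and the energies are given in electronic energy, unless something else is named; a barrier is counted from the complex of the two partners. For the bonds, by bond order is meant the Wiberg bond order in the IAO basis.

The reactant end of the path is the place to see how the two alkene carbons stand relative to C1 and C2 while the ring bond is still there. 3% into the stretch of the path in which the bonds change, the electronic energy at B3LYP-D3(BJ)/def2-SVP in the gas phase stands at 21.5 kcal/mol above the complex of the two partners; C2-C7 is 2.71 Å long (bond order 0.01), C9-C1 is 2.26 Å long (0.14), C2-C1 is 1.55 Å long (0.92).

The next thing to look at is the top of the profile, where all three bonds are in play. Just past the summit, 51% into that stretch the energy stands at 49.7 kcal/mol; C2-C7 is 2.34 Å long (bond order 0.27), C9-C1 is 1.65 Å long (0.73), C2-C1 is 1.84 Å long (0.54). The summit itself amounts to a 50.4 kcal/mol barrier in electronic energy above the complex of the two partners at B3LYP-D3(BJ)/def2-SVP in the gas phase. A single-point refinement on the same geometry yields a 52.5 kcal/mol barrier in electronic energy above the complex of the two partners at ωB97M-V/def2-TZVP//B3LYP-D3(BJ)/def2-SVP in the gas phase. On the height, the blind forecast of 62.0 kcal/mol for the barrier in electronic energy above the complex of the two partners at B3LYP-D3(BJ)/def2-SVP in the gas phase was 11.6 kcal/mol too high.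

Where on the path does this summit lie? The blind forecast that the transition state would be central holds: judged by how far the bond changes have come, the transition state is central.

There remains the sequence of the bond changes. For the two forming bonds the calculation is definite: along the path C2-C7 lags behind C9-C1. For the pair at C1, the blind forecast that C9-C1 would change before C2-C1 along the path has the numbers leaning in its favour: they put C9-C1 ahead, though not by enough on every measure for a firm call. Regarding the overall form of the profile, the forecast that the path would run in two stages does not hold: the path runs in one stage.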